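`COC(=O)[C@:2]12C[C@@](C)(OC)[C@H:9]([CH:5]=[CH:6]1)[O:3][C:7]2=O`

Which bonds have to be made and which broken in this step, between the labelled atoms C2, C7, C9 and O3: `COC(=O)[C@:2]12C[C@@](C)(OC)[C@H:9]([CH:5]=[CH:6]1)[O:3][C:7]2=O>>COC(=O)[C:2]1=[CH:6][CH:5]=[CH:9][C@](C)(OC)C1.O=[C:7]=[O:3]`? The step drawn here, read from left to right, is a retro-Diels-Alder loss of carbon dioxide from the bicyclic adduct of a 2-pyrone and an alkene.

Let's answer from the labels. Between atoms that stand apart on the left, no bond is made. Two bonds break, C2-C7 and C9-O3.

What are you looking at on the left? Follow the atoms from C2 to C9 and you find three bridges of two atoms each. One bridge is C6 and C5, joined by a double bond. One is C7 and O3. The third is a methylene carbon and a fully substituted carbon. Count round any two bridges and you get a ring of six atoms.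

What does C7 carry? It is a carbonyl carbon, double-bonded to an oxygen that bears no label and single-bonded to O3 and C2. Once C2-C7 and C9-O3 are gone, C7 and O3 leave as the carbon dioxide on the right, and O3-C7 rises to a double bond.

And what stays behind? The right side shows a six-membered ring of carbon atoms with two double bonds in it. C2-C6 rises to a double bond, C5-C9 rises to a double bond, and C6-C5 drops to a single bond. The double bonds then stand in a chain from C2 through C6 and C5 to C9.

Now, what sits at these atoms? C2 bears the methyl ester group, which it keeps on the right, and its other neighbours are C6, C7 and the methylene carbon. C2 carries no hydrogen. C9 carries one hydrogen, and beside O3 and C5 it has the fully substituted carbon as a neighbour. That carbon bears a methyl group and a methoxy group, and both stay on it on the right. C5 and C6 each carry one hydrogen.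

How far have C2-C7 and C9-O3 come at the saddle point, and where does that place this step among its like?

A bond's progress is the share made of its change in Wiberg bond order from end to end of the path; the energies, electronic, in the gas phase, at B3LYP-D3(BJ)/def2-SVP, count from the minimum at the reactant end of the path. 30.4 kcal/mol is the barrier, -16.7 kcal/mol the reaction energy. The saddle point has C2-C7 at 1.88 Å (bond order 0.51) and C9-O3 at 2.09 Å (bond order 0.30). The 246 steps of its class, computed alike, have a median of 54% for how far the two breaking bonds have come at the saddle point, and eight of ten lie between 53% and 55%; here it is 55% on the mean: this step lies at the upper edge of that span, within a point of its end. Cut in two at their median reaction energy, -9.5 kcal/mol, these steps stand so: the more downhill half has its saddle points at a median of 54%, the other half at 54%: within a point of each other: in this class the two halves do not part; this step is of the more downhill half. Its class beside two others computed alike, in the order of their median reaction energies; each gives that median and the median of how far the bonds have come at the saddle points: 63 steps of the kind a 1,3-dipolar cycloaddition of a nitrile imine to a nitrile: -79.2 kcal/mol, 17%; this step's own class, 246 steps: -9.5 kcal/mol, 54%; 78 steps of the kind a selenoxide syn elimination: -6.5 kcal/mol, 46%. Of every 100 steps of this step's class 0 have the bond in C2-C7's place further along at the saddle point, 100 the one in C9-O3's place, and in 0 the two are level or no call can be made; in this step C9-O3 is the further along. A next step of this step's class has one point to allow for around the class's median: eight of ten or more of its steps keep within that. On the same geometries the more reliable ωB97M-V/def2-TZVP gives this step a barrier of 37.6 kcal/mol and a reaction energy of -12.0 kcal/mol.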